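Before the forecaster lay the reaction as drawn, `C[C:3](C)=[CH2:9].C[NH:2][N:5]=[C:6]=N>>[H]/N=[C:6](\[N:5]=[N:2]/C)[C:3](C)(C)[CH3:9]`. It also saw which bonds change, the level and the medium, and it saw no number of the calculation.

What do the structures offer? Partner A is `C[NH:2][N:5]=[C:6]=N`, which bears N2, H2, N5 and C6, and partner B is `[CH2:9]=[C:3](C)C`, which bears C3 and C9. N2 carries a methyl group and H2, and N5 joins it to C6, the central carbon of the cumulated unit. C3 carries two methyl groups, and C9 is the methylene end. Two bonds form, C3-C6 and C9-H2, and N2-H2 breaks. N5-N2 rises to a double bond, while C6-N5 and C3-C9 each drop to a single bond. The reacting atoms H2, N2, N5, C6, C3 and C9 form a ring of six.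

How far should the new carbon-carbon bond have closed at the saddle point? The forecaster reasoned that the two methyl groups on C3 should keep this bond long. It argued that the building of a quaternary carbon should do the same.

And the bond that H2 leaves? The forecaster expected N2-H2 to be stretched well beyond a normal bond. It would still stop short of the value at the far end of the transfer.

What look should the saddle point have? The forecaster judged that bond making and bond breaking should be roughly balanced. A transition state of central character was the expected result.

How high should the climb be? The forecaster reasoned that an unactivated alkene and an uncatalysed cyclic hydrogen transfer should demand a hard climb. It expected the driving force of the azo linkage and the new carbon-carbon single bond to ease that climb somewhat.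

Now the calculation, beginning with the carbon-carbon bond. The finished bond has C3-C6 measuring 1.53 Å at the product end of the path. The computed saddle geometry shows C3-C6 measuring 2.29 Å at the transition state. The forecast of 2.20 Å for C3-C6 was 0.09 Å too short, which counts as a hit.

Where does the moving hydrogen stand? Next comes N2-H2 measuring 1.02 Å at the reactant end of the path, then N2-H2 measuring 1.37 Å at the transition state. The forecast of 1.30 Å for N2-H2 was 0.07 Å too short, which counts as a hit. On its new carbon side the computed structures hold C9-H2 measuring 1.28 Å, then C9-H2 measuring 1.10 Å at the product end of the path.

How far has each bond come? The charges are IAO charges and the bond orders are of Wiberg's kind, in the IAO basis, at B3LYP-D3(BJ)/def2-SVP. The bond order of C9-H2 at the transition state, 0.54, is larger than that of C3-C6, 0.29. The other bonds of the ring show an N5-N2 bond order of 1.34 at the transition state, a C6-N5 bond order of 1.63 and a C3-C9 bond order of 1.33. C9-H2 has made 56% of its change in bond order, C3-C6 has made 30% of its change in bond order, and N2-H2 has made 59% of its change in bond order. On average the three forming and breaking bonds stand at 48% of their change in bond order. Beside this stands a synchronicity of 0.81 at the transition state. As for the look of the saddle, the blind forecast that the transition state would be central holds: the saddle point is central.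

Does charge pass between the two molecules? Partner A has taken up 0.05 e of charge at the transition state, and partner B has given up 0.05 e of charge at the transition state.

What do the partners pay to reach this geometry? Unless something else is named, an energy here is an electronic energy at M06-2X/def2-TZVP on geometries from B3LYP-D3(BJ)/def2-SVP in the gas phase, and a barrier is counted from the separated molecules. The electronic distortion energy of partner B at B3LYP-D3(BJ)/def2-SVP in the gas phase, 17.6 kcal/mol, is smaller than that of partner A, 54.3 kcal/mol. Against this cost stands an electronic interaction energy of -41.9 kcal/mol between the two distorted partners at the transition state at B3LYP-D3(BJ)/def2-SVP in the gas phase.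

How high is the climb itself? On the geometries optimised at B3LYP-D3(BJ)/def2-SVP, the saddle point's and those of the minima on both sides, the barrier in electronic energy above the separated molecules in the gas phase comes to 30.1 kcal/mol at B3LYP-D3(BJ)/def2-SVP, 38.7 kcal/mol at ωB97M-V/def2-TZVP and 38.4 kcal/mol at M06-2X/def2-TZVP. The blind forecast of 30.0 kcal/mol for the barrier in electronic energy above the separated molecules at M06-2X/def2-TZVP//B3LYP-D3(BJ)/def2-SVP in the gas phase was 8.4 kcal/mol too low.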